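I begin with what the forecaster could see. It had the two structures and the bonds that change. It had the level and the medium too. It had no number from the calculation: no energy, no length, no bond order. So I take the same seat and read the drawing.

The step as drawn is `Cl[C:7]#[N+:6][N-:8]c1ccccc1.COCC[C:3]#[CH:2]>>COCC[c:3]1[c:7](Cl)[n:6][n:8](-c2ccccc2)[cH:2]1`.

The step drawn here, read from left to right, is a 1,3-dipolar cycloaddition of a nitrile imine to an alkyne.

Partner A is `Cl[C:7]#[N+:6][N-:8]c1ccccc1`, which bears N6, C7 and N8, and partner B is `[CH:2]#[C:3]CCOC`, which bears C2 and C3.

I read partner A atom by atom. C7 bears the chlorine. N8 bears the phenyl group. N6 stands between them with a formal positive charge, and N8 carries the formal negative charge. Now partner B. It ends in a triple bond between C2 and C3. C2 carries a hydrogen. C3 carries the chain with the ether oxygen, two carbons away from it. Two bonds form: C7-C3 and N8-C2. I check the ring of the product. It holds C2, C3, C7, N6 and N8, which makes five atoms. The chain ends up on C3, between the chlorinated C7 and the hydrogen-bearing C2.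

Now the forecast. The forecaster reasoned that the chlorine made C7 the more electrophilic end of the dipole. It reasoned that C3 was the more nucleophilic carbon of the alkyne, which is probably mistaken, since in a terminal alkyl alkyne that is usually the end carbon, here C2. The forecaster expected C7-C3 to be the tighter contact at the transition state, with N8-C2 still long. The forecaster pictured a dipole already bent and polarized toward bond formation. The forecaster argued that this shape should ease the barrier above the complex. The forecaster concluded that the forming bonds would still be long at the saddle point, and it concluded that the transition state would be early.

I turn to the saddle point itself. The optimised structure has a single imaginary frequency of 253i cm-1. I go to the carbon-carbon contact. The structure shows C7-C3 measuring 2.37 Å at the transition state. The forecast of 2.20 Å for C7-C3 proved 0.17 Å too short. Now the contact between nitrogen and carbon, where the saddle point has N8-C2 measuring 2.49 Å. The forecast of 2.60 Å for N8-C2 proved 0.11 Å too long, which counts as a hit.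

Where do these two distances end up? The path closes with C7-C3 measuring 1.42 Å at the product end of the path and N8-C2 measuring 1.37 Å. What moves at the saddle point? Of the stretching of the two forming bonds in the imaginary mode, C7-C3 makes up 67%, and of the stretching of the two forming bonds in the imaginary mode, N8-C2 makes up 33%.

I want a second measure of progress, and that means bond orders. Bond orders are Wiberg bond orders in the IAO basis and charges are IAO charges, at B3LYP-D3(BJ)/def2-SVP. The forming bonds stand at a C7-C3 bond order of 0.19 at the transition state and an N8-C2 bond order of 0.16. The bonds inside the partners stand at an N6-N8 bond order of 1.43, a C7-N6 bond order of 1.99 and a C3-C2 bond order of 2.65. I put the forming bonds on a scale from start to finish. C7-C3 has made 15% of its change in bond order, and N8-C2 has made 12% of its change in bond order. On average the two forming bonds stand at 14% of their change in bond order. The blind forecast that the transition state would be early holds: the saddle point is early.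

I stay with the pair of forming bonds for a moment. At the transition state, C7-C3 and N8-C2 are about equally far along. The calculation assigns the pair a synchronicity of 0.91 at the transition state. What about the course of the whole path? Along the path the bonds change in one stage.

Now the orbitals of the separate partners. Partner A brings the HOMO of partner A at -6.1 eV at B3LYP-D3(BJ)/def2-SVP and the LUMO of partner A at -2.4 eV at B3LYP-D3(BJ)/def2-SVP. Partner B brings the HOMO of partner B at -6.8 eV at B3LYP-D3(BJ)/def2-SVP and the LUMO of partner B at 0.9 eV at B3LYP-D3(BJ)/def2-SVP. I pair them across. The gap from the HOMO of partner A to the LUMO of partner B at B3LYP-D3(BJ)/def2-SVP, 7.0 eV, is larger than the gap from the HOMO of partner B to the LUMO of partner A at B3LYP-D3(BJ)/def2-SVP, 4.4 eV.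

That leaves the energy. The level is PBE0-D3(BJ)/def2-TZVP//B3LYP-D3(BJ)/def2-SVP in the gas phase, the energies are given in electronic energy and a barrier is counted from the complex of the two partners, unless something else is named. The overall step comes with a reaction energy that comes to -112.2 kcal/mol between the minima at the two ends of the path, in electronic energy at PBE0-D3(BJ)/def2-TZVP//B3LYP-D3(BJ)/def2-SVP in the gas phase. For the climb to the saddle point, the calculation arrives at a barrier of 8.6 kcal/mol above the complex of the two partners, in electronic energy at PBE0-D3(BJ)/def2-TZVP//B3LYP-D3(BJ)/def2-SVP in the gas phase. The blind forecast of 13.0 kcal/mol for the barrier in electronic energy above the complex of the two partners at PBE0-D3(BJ)/def2-TZVP//B3LYP-D3(BJ)/def2-SVP in the gas phase proved 4.4 kcal/mol too high.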